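`F[C:2]1=[C:4](C2CCC2)[O:8][C:5](=[O:10])[C:3]1=[O:9]`

Let us start with the ring on the board. The reactant is a five-membered ring holding one oxygen and four carbons. Walk around it: C2 carries the fluorine, and C4 carries a cyclobutyl group, with a double bond drawn between these two carbons. C4 is bonded to the ring oxygen O8, and O8 is bonded to C5. C5 carries the exocyclic oxygen O10 and is bonded to C3. C3 carries the exocyclic oxygen O9 and closes the ring back to C2. So C5 has two ring neighbours, one oxygen and one carbon, and both bonds to them are in play.

We write the step out in full: `F[C:2]1=[C:4](C2CCC2)[O:8][C:5](=[O:10])[C:3]1=[O:9]>>[O+:10]#[C-:5].F[C:2]([C:4](C1CCC1)=[O:8])=[C:3]=[O:9]`.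

As drawn, from left to right, this step is a loss of carbon monoxide from a furan-2,3-dione to an alpha-oxoketene.

As drawn, two bonds break, O8-C5 and C5-C3, and C5 leaves the ring with O10. In the open-chain product, O8-C4 rises to a double bond, C2-C4 drops to a single bond and C3-C2 rises to a double bond, while in the carbon monoxide C5-O10 rises to a triple bond.

Now the questions for the board. How high is the saddle point between these two ends? What happens to that number when the structures stay put and only the method for the energy changes? And where does the step end up in energy?

We need one convention for all of this: unless the sentence names something else, read every energy as electronic energy at ωB97M-V/def2-TZVP on geometries from B3LYP-D3(BJ)/def2-SVP in the gas phase and every barrier as measured from the reactant at its lowest located minimum.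

For this saddle point, the calculation gives a barrier that comes to 31.2 kcal/mol above the reactant at its lowest located minimum, in electronic energy at ωB97M-V/def2-TZVP//B3LYP-D3(BJ)/def2-SVP in the gas phase.

Let us hold the structures still and go through the other methods one at a time. On the geometries optimised at B3LYP-D3(BJ)/def2-SVP, the saddle point's and those of the minima on both sides, the barrier in electronic energy above the reactant at its lowest located minimum in the gas phase comes to 31.9 kcal/mol at B3LYP-D3(BJ)/def2-SVP, 31.1 kcal/mol at B3LYP/6-31G(d), 37.2 kcal/mol at PBE0-D3(BJ)/def2-TZVP and 31.2 kcal/mol at ωB97M-V/def2-TZVP.

Two comparisons belong beside that line. For the first, with B3LYP-D3(BJ)/def2-SVP as the reference, B3LYP/6-31G(d)//B3LYP-D3(BJ)/def2-SVP moves the barrier, counted from the reactant at its lowest located minimum, by no more than 0.8 kcal/mol, in electronic energy in the gas phase: the two values count as about the same. For the second, with B3LYP-D3(BJ)/def2-SVP as the reference, PBE0-D3(BJ)/def2-TZVP//B3LYP-D3(BJ)/def2-SVP gives a barrier, counted from the reactant at its lowest located minimum, that is 5.3 kcal/mol higher, in electronic energy in the gas phase.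

That leaves the far end of the path, with carbon monoxide and the open-chain ketene apart on the right of the board.

We write down a reaction energy that comes to 25.8 kcal/mol between the minima at the two ends of the path, in electronic energy at B3LYP-D3(BJ)/def2-SVP in the gas phase.

We close with a reaction energy that comes to 20.1 kcal/mol between the minima at the two ends of the path, in electronic energy at ωB97M-V/def2-TZVP//B3LYP-D3(BJ)/def2-SVP in the gas phase.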